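`C=[C:5](/[CH:6]=[C:7](/N)[N:2]=[CH2:9])[CH2:1]C`

C1-N2 has to be made and C1-C5 has to be broken, and you can read both off the reaction as drawn: `C=[C:5](/[CH:6]=[C:7](/N)[N:2]=[CH2:9])[CH2:1]C>>C=[C-:5]/[CH:6]=[C:7](/N)[N+:2](=[CH2:9])[CH2:1]C`. A class here gathers steps in which the same bonds change; in this step a carbon-nitrogen bond forms and a carbon-carbon bond breaks; its fellow members are steps that start from one molecule, from two public data sets, recomputed here. Of a structure only the changing bonds, and which of them have an atom in common, decide on membership; 10 non-hydrogen atoms is the largest member's size.

What is the reactant? You are looking at a neutral open chain, with no ring anywhere in it. Start at C5. It carries three carbon neighbours: a terminal methylene through a double bond, an ethyl group through C1, and C6 through a single bond. C6 bears one hydrogen and is double-bonded to C7. C7 carries an amino group and N2. And N2? It bears no hydrogen, and it is double-bonded to C9, a methylene end. Where does C1 stand in all this? It is the methylene carbon of the ethyl group, bonded to C5 and to the methyl carbon. Between C1 and N2 the chain holds three atoms, C5, C6 and C7.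

What is new in the product, which is an open chain as well? C1-N2 is the new bond: the ethyl group now stands on N2, and N2 bears a formal positive charge and three carbon neighbours. C5 has lost C1, and it bears a formal negative charge, with the terminal methylene and C6 as its two neighbours.

B3LYP-D3(BJ)/def2-SVP for energies, geometries and harmonic frequencies alike, an ideal gas at 298.15 K and 1 atm; in this class one molecule passes through the saddle point, and barriers count from the minimum at the reactant end of the path. Zero-point energy, thermal enthalpy and entropy all change on the way up; the first two changes, and minus the temperature times the third, make the electronic barrier a free energy of activation. In electronic energy the barrier is 87.3 kcal/mol, in free energy 83.4 kcal/mol: this step's correction comes to -3.9 kcal/mol. One molecule keeps its translation and nearly all its rotation: the entropy term alone comes to -0.2 kcal/mol. Four in five of 250 counted steps of the class show a correction from -3.3 kcal/mol to -1.3 kcal/mol, median -2.0 kcal/mol; this step's correction lies under that range. Taking 2.0 kcal/mol off the electronic barrier of each of these steps gave the one in free energy to within 1.3 kcal/mol in at least four cases in five: the margin to keep. Checked on this step itself: 85.3 kcal/mol from the rule, 83.4 kcal/mol from the calculation, a distance of 1.9 kcal/mol, outside the margin. B3LYP-D3(BJ)/def2-SVP puts this step's electronic barrier too low: on the same geometries ωB97M-V/def2-TZVP gives 95.4 kcal/mol.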